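`C[C:1](C)=[CH2:8].O=[CH:6][NH:5]O`

A ring of four atoms at the saddle point, C1, C8, C6 and N5, holds every bond that changes in this step: `C[C:1](C)=[CH2:8].O=[CH:6][NH:5]O>>C[C:1](C)([CH2:8][CH:6]=O)[NH:5]O`. The bonds that change in this step: a carbon-carbon bond forms, a carbon-nitrogen bond forms, a carbon-nitrogen bond breaks and a carbon-carbon double bond becomes a single bond; the members of its class, steps that start from two molecules, drawn from a public data set and recomputed here, share this pattern. The sorting looks at the changing bonds and at which of them share an atom, at nothing beyond in the molecules; the members hold up to 10 non-hydrogen atoms. One partner is isobutene. Its C1 carries two methyl groups, its C8 is a terminal methylene with two hydrogens, and these two carbons share the double bond. The other partner is a formamide whose nitrogen bears a hydroxyl group. In it, C6 is the formyl carbon, with one hydrogen and a double bond to oxygen, and N5 holds that carbon, one hydrogen and the hydroxyl group. Two bonds form in the step and one breaks. C8-C6 forms, joining the methylene end of the alkene to the formyl carbon. C1-N5 forms, joining the methyl-bearing alkene carbon to the nitrogen. N5-C6 breaks, which separates that nitrogen from the formyl carbon. C1-C8 drops to a single bond. The product is one molecule: C1 now bears two methyl groups, C8 and N5; C8 is a methylene between C1 and C6; C6 is an aldehyde carbon; and N5 now bears C1, one hydrogen and the hydroxyl group. One level throughout, B3LYP-D3(BJ)/def2-SVP, geometries and harmonic frequencies included; 298.15 K, ideal gases at 1 atm each; in this class two molecules meet at the saddle point; each barrier is taken from the separated molecules. To the electronic barrier are added the changes in zero-point energy and thermal enthalpy and the entropy term, which is minus the temperature times the change in entropy. This step has an electronic barrier of 36.8 kcal/mol; in free energy it stands at 51.1 kcal/mol: a correction of +14.3 kcal/mol. The entropy term alone comes to +13.8 kcal/mol: at the saddle point two molecules move as one unit, and free motion has turned into vibration. 210 steps of the class are counted: their median correction is +14.1 kcal/mol, and four of five run from +12.6 kcal/mol to +15.5 kcal/mol; this step's correction lies inside that range. With only the electronic barrier of a further step in hand: add 14.1 kcal/mol, keep 1.5 kcal/mol as margin; at least four of five counted steps lay inside. 36.8 kcal/mol plus 14.1 kcal/mol makes 50.9 kcal/mol; computed: 51.1 kcal/mol; the gap, 0.2 kcal/mol, lies inside the margin.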